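Groups at the reacting atoms, straight from the drawing: `C[C:4]1=[CH:11][CH2:8][C:3](C2CCCC2)=[CH:9][CH2:10]1>>C[c:4]1[cH:11][cH:8][c:3](C2CCCC2)[cH:9][cH:10]1.[H][H]`. The reactant `C[C:4]1=[CH:11][CH2:8][C:3](C2CCCC2)=[CH:9][CH2:10]1` is a six-membered carbon ring with two substituents, a methyl group and a cyclopentyl group. The methyl group stands on C4, the cyclopentyl group on C3, and these two carbons sit across the ring from each other. The atoms that give up hydrogen are C8 and C10, also across the ring from each other. Each is a ring methylene and carries nothing but its two hydrogens. The substituents stand right next to them. C8 is bonded to C3, with the cyclopentyl group, and to C11, with one hydrogen. C10 is bonded to C4, with the methyl group, and to C9, with one hydrogen. So each methylene has one substituted neighbour and one neighbour bearing only hydrogen, and the drawing separates C8 from C10 by which group stands on the substituted neighbour.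

As drawn, from left to right, this step is a loss of dihydrogen from a cyclohexa-1,4-diene to an arene.

Now the account of the bonds. Careful with the labels here: H10 is an atom label, the hydrogen on C10, and H8 is the hydrogen on C8. H8-C8 breaks, C10-H10 breaks, and H8-H10 forms, all in the same step. The products are the arene `C[c:4]1[cH:11][cH:8][c:3](C2CCCC2)[cH:9][cH:10]1` and dihydrogen `[H][H]`. C8 and C10 each keep one hydrogen, and C9 and C11 keep theirs. The methyl group stays on C4 and the cyclopentyl group stays on C3, and neither group has a bond on the list of those that form or break.

The ring bonds also change as drawn. C11-C4 and C9-C3 are the two double bonds of the diene. C8-C11, C8-C3, C4-C10 and C10-C9 are single in the reactant and gain double-bond character. In the arene all six ring bonds are drawn alike.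

Counted from the minimum at the reactant end of the path, the energies are electronic, at B3LYP-D3(BJ)/def2-SVP in the gas phase; how far a bond has come is measured by the share made of its change in Wiberg bond order from end to end of the path. The barrier comes to 46.2 kcal/mol, the reaction energy to -1.7 kcal/mol. At the saddle point H8-H10 measures 1.04 Å (bond order 0.43), H8-C8 measures 1.51 Å (bond order 0.46) and C10-H10 measures 1.50 Å (bond order 0.46). There the three forming and breaking bonds have come 48% of their way on the mean; in its class, 113 steps computed alike, the median is 48% and eight of ten lie between 46% and 48%: this step lies at the upper edge of that span, within a point of its end. Up to a reaction energy of -2.4 kcal/mol, their median, these steps make up the more downhill half, with saddle points at a median of 47%; the other half at 48%: within a point of each other: in this class the two halves do not part; this step is of the less downhill half. Three classes, computed alike and ordered by their median reaction energies, each with that median and, behind it, the median of how far the bonds have come at its saddle points: a Diels-Alder reaction, 3,936 steps: -35.1 kcal/mol, 35%; a 1,3-dipolar cycloaddition of a diazo compound to an imine, 66 steps: -14.9 kcal/mol, 37%; this step's class, 113 steps: -2.4 kcal/mol, 48%. In this step's class the bonds have come within 2 points of the class's median in eight of ten or more of the steps: so much to allow for on a next step of the class.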